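The 2-fluorophenyl member is `Fc1ccccc1[C@@H:2]([F:6])[CH2:4][SiH3:8]>>Fc1ccccc1[CH:2]=[CH2:4].[F:6][SiH3:8]`, and the 4-pyridyl member is `c1cc([C@@H:2]([F:6])[CH2:4][SiH3:8])ccn1>>[F:6][SiH3:8].c1cc([CH:2]=[CH2:4])ccn1`. One class holds both reactions shown: taken from left to right as drawn, either one is a four-centre beta-elimination of a 2-substituted ethylsilane.

In both reactions one molecule gives two, and the bond changes fall on the same four atoms: C2, C4, F6 and Si8. The left-hand side is a single molecule, a two-carbon chain of C2 and C4 with a ring and F6 on C2 and a silyl group on C4. The right-hand side holds two molecules: an alkene that bears the ring, and fluorosilane. The right-hand side has one new bond, Si8-F6, and C4-C2 rises to a double bond. Two bonds are gone: C2-F6 and Si8-C4. The one group changed is the ring, a 2-fluorophenyl group in the 2-fluorophenyl member and a 4-pyridyl group in the 4-pyridyl member. On both sides of each reaction this group stands directly on C2, an atom whose bonds change. In the 2-fluorophenyl group, the ring fluorine stands on the ring carbon next to the one bonded to C2. In the 4-pyridyl group, the ring nitrogen stands across the ring from the carbon bonded to C2.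

Right-hand side less left-hand side, taken between the separate, relaxed molecules of the two sides: that is either member's reaction energy; structures are not part of the comparison: reactants and products are those optimised at B3LYP-D3(BJ)/def2-SVP for both levels; lower means further towards the negative; at 1.0 kcal/mol or less apart, two reaction energies are too close to call; the reaction energies compared are electronic ones, for the gas phase. The 2-fluorophenyl member's reaction energy at B3LYP-D3(BJ)/def2-SVP amounts to -8.5 kcal/mol, the 4-pyridyl member's to -9.7 kcal/mol; the difference comes to 1.2 kcal/mol, and the lower value belongs to the 4-pyridyl member. At ωB97M-V/def2-TZVP the reaction energy of the 2-fluorophenyl member is -13.6 kcal/mol and that of the 4-pyridyl member -15.0 kcal/mol, so that the 4-pyridyl member lies 1.4 kcal/mol lower. Subtracting the 2-fluorophenyl member's reaction energy from the 4-pyridyl member's gives the energy of a formal exchange: the 4-pyridyl member's reaction forwards, the 2-fluorophenyl member's backwards. The shifts from B3LYP-D3(BJ)/def2-SVP to ωB97M-V/def2-TZVP are -5.1 kcal/mol (the 2-fluorophenyl member) and -5.3 kcal/mol (the 4-pyridyl member); the difference between the two changes by 0.2 kcal/mol, from -1.2 kcal/mol to -1.4 kcal/mol. For this class the count runs over 188 pairs, which draw on 147 reactions: this change of level shifts a reaction energy by 2.7 kcal/mol and the difference within a pair by 0.6 kcal/mol, median sizes; in eight pairs out of ten the difference changes by at most 1.6 kcal/mol; of 139 pairs with a lower member at B3LYP-D3(BJ)/def2-SVP, that member is still the lower at ωB97M-V/def2-TZVP in 126, the other one in 1, and the call is too close in 12; the pairs counted for the class include this pair. If a further pair from the class is to be judged, the difference at B3LYP-D3(BJ)/def2-SVP is kept as the estimate at ωB97M-V/def2-TZVP, with 1.6 kcal/mol either way covering eight cases out of ten; of the 139 ranked pairs the ranking survives in 126; for a single reaction energy the median shift is 2.7 kcal/mol: at least twice a difference's 0.6 kcal/mol; the 1.6 kcal/mol reflects how the differences scatter, not how accurate either level is. Held against that rule, this pair's difference changes by 0.2 kcal/mol, within the rule's 1.6 kcal/mol; at B3LYP-D3(BJ)/def2-SVP as at ωB97M-V/def2-TZVP, the lower reaction energy belongs to the 4-pyridyl member.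

How often such an estimate holds was counted on some computed cases of the class; for further cases it may hold less often.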